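`Cn1c(=O)[nH]c2nc(SC[C:1](c3ccccc3)=[O:5])[nH]c2c1=O.[RuH2:4]<-1<-2(<-[P](C)(C)CC[NH:6]1CC[P]2(C)C)<-[C-]#[O+]`

The fused ring system, the sulfur link and the phenyl group on C1 stay the same on both sides of the step, and Ru4 keeps its other hydride from first to last. Here is the step: `Cn1c(=O)[nH]c2nc(SC[C:1](c3ccccc3)=[O:5])[nH]c2c1=O.[RuH2:4]<-1<-2(<-[P](C)(C)CC[NH:6]1CC[P]2(C)C)<-[C-]#[O+]>>Cn1c(=O)[nH]c2nc(SC[C@H:1](c3ccccc3)[O-:5])[nH]c2c1=O.[RuH+:4]<-1<-2(<-[C-]#[O+])<-[NH:6](CC[P]2(C)C)CC[P]1(C)C`

What happens here is the shift of a hydride from a pincer complex of ruthenium to a carbonyl group, as far as the ion pair. In the drawing C1-H4 forms while Ru4-H4 breaks. The source of the energies and geometries is OrbMol v2, which is a neural network potential. In the starting complex Ru4 carries carbon monoxide and an amine pincer with two dimethylphosphino arms. Ru4 also carries H4 and the other hydride, N6 carries H6, and the ketone of the substrate, C1 with O5, is the acceptor. The two molecules lie together as a single complex at the start.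

The forecaster had the drawing, the kind of step, the method and a note on the starting form, but no number. The forecaster read the hydrides on the metal as lying opposite each other, and it judged H4 loosely held and strongly hydridic, with a very strong donor across from each hydride. It reasoned that the carbon monoxide opposite N6 withdrew some density, while the electron-rich phosphino arms and their small size kept the metal basic and left the ketone easy access, and it expected the remaining hydride to steady the cationic fragment as H4 left. It judged C1 made more electrophilic by the sulfur-bearing methylene and the electron-poor ring system, at some cost in conjugation with the phenyl ring once C1 pyramidalised. The forecaster expected H6 on N6 to hydrogen-bond to O5 more strongly as charge built on oxygen, with an acidic ring proton as further support if the substrate folded. It reasoned that charge separation in the gas phase normally costs a lot, but that here the partners stayed in contact, the alkoxide held tightly by H6 and by the pull of the cation, and it therefore expected a low barrier and a roughly balanced, slightly uphill outcome. The forecaster also expected a slightly late saddle point, with H4 still near the metal and C1-H4 already well formed.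

Now the calculation, beginning with the hydrogen on the move. C1-H4 is 1.70 Å at the saddle point; on C1-H4 at the saddle the forecaster offered 1.65 Å, which is 0.05 Å too short. Ru4-H4 is 1.77 Å at the saddle point; for Ru4-H4 at the saddle point the forecast came to 1.85 Å, 0.08 Å too long. Next comes the pincer proton and its partner on the ketone. At the saddle point O5···H6 comes to 1.81 Å, and N6-H6 comes to 1.03 Å at the saddle. At the transition state the angle N6-H6-O5 comes to 157°. The remaining geometry completes the picture. O5-C1 is 1.25 Å at the transition state, and Ru4-N6 stands at 2.18 Å in the transition state. The angle Ru4-H4-C1 is 146° in the transition state. Bond lengths at the start and the end are left out, as too few were checked.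

Then the energies. OrbMol v2 aims to copy ωB97M-V/def2-TZVPD, and a small network trained at that level on like steps corrected its electronic energies. Zero-point energy is not part of the electronic energies, while a hydrogen moves in this step. The measure is gas-phase electronic energy, from the starting minimum. The step climbs over a 3.0 kcal/mol barrier. The start is one located arrangement of the partners, in one conformer, which need not be the lowest. On the barrier the forecaster said 9.0 kcal/mol, which is 6.0 kcal/mol too high. The end lies 3.5 kcal/mol below the start, with a barrier of 6.5 kcal/mol for the way back. The guess for end minus start, 3.0 kcal/mol, turned out 6.5 kcal/mol too high.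

On the product side C1 carries the former H4 and O5 is an alkoxide, while the metal fragment is a cation. At the end H6 is still on N6 and holds O5, and the two ions lie together as a pair, and at the end H4 still bridges to Ru4, a contact that is not drawn. The remaining steps of the cycle were not calculated.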